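Two bonds to one sulfur atom have to break here: which of them goes first? I write the step down: `C[C:4]1=[CH:10][CH:8]=[C:1](Cl)[CH2:3][S:2](=O)(=O)[CH2:5]1>>C[C:4](/[CH:10]=[CH:8]\[C:1](Cl)=[CH2:3])=[CH2:5].O=[S:2]=O`. The step drawn here, read from left to right, is a cheletropic loss of sulfur dioxide from a 2,7-dihydrothiepine 1,1-dioxide to a hexa-1,3,5-triene whose middle double bond is cis along the chain.

I read the drawing. The reactant is a seven-membered ring. Going round it, I meet S2, C3, C1, C8, C10, C4 and C5. C3-S2 and C5-S2 must break, and S2 leaves with its two oxygens. Both of those bonds end at a methylene carbon. Chlorine sits on C1, next to C3. A methyl group sits on C4, next to C5. The two sides of the sulfur are therefore different, and I have to ask whether the two bonds part alike.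

The carbon chain changes as well. C3-C1 rises to a double bond, and so does C4-C5. C8-C10 rises to a double bond too. C1-C8 and C10-C4 each drop to a single bond.

I begin with the sulfur bonds in the ring, which has C3-S2 at 1.85 Å at the reactant end of the path and C5-S2 at 1.83 Å. What do they look like at the saddle point? The optimised structure has lengths of 2.54 Å for C3-S2 and 2.14 Å for C5-S2 at the transition state.

How far has each bond come? By bond order is meant the Wiberg bond order in the IAO basis, by charge the IAO charge, at B3LYP-D3(BJ)/def2-SVP. The saddle point carries a C3-S2 bond order of 0.19 at the transition state and a C5-S2 bond order of 0.42. In terms of progress, C3-S2 has covered 74% of the way to its product bond order. For the other bond, C5-S2 has covered 46% of the way to its product bond order.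

That brings me to my opening question. Along the path C3-S2 changes before C5-S2. Is there an intermediate stage between them? Along the path the bonds change in one stage.

Where on the path does the saddle point lie? This is a central transition state.

Now the height of the climb. The setting, unless another is named: electronic energy, ωB97M-V/def2-TZVP//B3LYP-D3(BJ)/def2-SVP, the gas phase; a barrier is measured from the reactant at its lowest located minimum. The calculation puts the climb at a barrier of 37.1 kcal/mol at ωB97M-V/def2-TZVP//B3LYP-D3(BJ)/def2-SVP in the gas phase, in electronic energy, above the reactant at its lowest located minimum.

Where does the step end? It ends at a reaction energy of 24.9 kcal/mol at ωB97M-V/def2-TZVP//B3LYP-D3(BJ)/def2-SVP in the gas phase, in electronic energy, between the separate, relaxed molecules of the two sides.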